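`CC(C)=[C:1]1[O:7][C:3](=O)[C@H:6]1C(=O)C(F)(F)F`

Trust nothing but the drawing to begin with. C1 carries an isopropylidene group through a double bond and is joined to the ring oxygen O7. C3 is the ring carbonyl carbon, bonded to O7 and to C6. C6 bears one hydrogen and a trifluoroacetyl group. C1, O7, C3 and C6 close a four-membered ring. The reaction as drawn is `CC(C)=[C:1]1[O:7][C:3](=O)[C@H:6]1C(=O)C(F)(F)F>>CC(C)=[C:1]=[O:7].O=C(C(F)(F)F)[CH:6]=[C:3]=O`. As drawn, from left to right, this step is a [2+2] cycloreversion of a 4-alkylidene beta-lactone to two ketenes. Two bonds break: C6-C1 and C3-O7. C6-C3 rises to a double bond, and O7-C1 rises to a double bond.

From these structures the forecaster reasoned that stretching C6-C1 would separate charge in a favourable way. It expected C1 to become a cation stabilised by the ring oxygen and, mistakenly, by the isopropylidene double bond, whose π orbital would lie at right angles to the empty orbital of this vinyl cation. C6 was expected to become a carbanion held between the ring carbonyl and the trifluoroacetyl carbonyl. It thought that breaking C3-O7 first would offer no comparable stabilisation. The forecaster concluded that C6-C1 should change before C3-O7. It expected the path to run in two stages, with C3-O7 breaking only once the charges had developed. The forecaster judged the fragmentation into two ketenes to be strongly uphill, so it expected a late transition state. It reasoned that the stabilised charges would help, and that the barrier should stay under that of an unassisted cycloreversion.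

Now for the numbers, and first for what they mean. Barriers are counted from the minimum at the reactant end of the path; unless something else is named they are given in electronic energy, in the gas phase, at B3LYP-D3(BJ)/def2-SVP. By bond order is meant the Wiberg bond order in the IAO basis, by charge the IAO charge.

Where do C6-C1 and C3-O7 stand near the start of the stretch? At 1% of the stretch of the path in which the bonds change the electronic energy at B3LYP-D3(BJ)/def2-SVP in the gas phase is 17.2 kcal/mol above the minimum at the reactant end of the path, with C6-C1 at 1.56 Å (bond order 0.95), C3-O7 at 1.41 Å (0.95).

Where, exactly, is the transition state? The transition state comes at 58% of the stretch of the path in which the bonds change.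

And C6-C1 and C3-O7 at that place? At 58% of the stretch of the path in which the bonds change the electronic energy at B3LYP-D3(BJ)/def2-SVP in the gas phase is 49.8 kcal/mol above the minimum at the reactant end of the path, with C6-C1 at 2.04 Å (bond order 0.40), C3-O7 at 1.90 Å (0.35). At 58% of that stretch the path is not yet at its end: the energy there lies 36.4 kcal/mol above the minimum at the product end of the path. The calculation gives a reaction energy of 13.4 kcal/mol in electronic energy between the minima at the two ends of the path at B3LYP-D3(BJ)/def2-SVP in the gas phase.

How high is the barrier, taken at two levels? The calculation arrives at a barrier in electronic energy above the minimum at the reactant end of the path at ωB97M-V/def2-TZVP//B3LYP-D3(BJ)/def2-SVP in the gas phase that comes to 53.1 kcal/mol. Beside it stands a barrier in electronic energy above the minimum at the reactant end of the path at B3LYP-D3(BJ)/def2-SVP in the gas phase that comes to 49.8 kcal/mol. The blind forecast of 38.0 kcal/mol for the barrier in electronic energy above the minimum at the reactant end of the path at B3LYP-D3(BJ)/def2-SVP in the gas phase came out 11.8 kcal/mol too low.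

On the position of the saddle point, the blind forecast that the transition state would be late holds: the two breaking bonds have made 63% of their change in bond order at the transition state, on average: by that measure (under 40% early, over 60% late) it is late; where it lies on the way, in per cent of the stretch, is another measure.

In what sequence do C6-C1 and C3-O7 change? The blind forecast that C6-C1 would change before C3-O7 along the path has the numbers leaning against it: they put C3-O7 slightly ahead at the transition state, though not by enough on every measure for a firm call.

How many stages does the path have? The forecast that the path would run in two stages does not hold: the path has a single stage.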